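`C=C/[CH:9]=[N+:4](/C)[O-:5].C[C:8]([N+](=O)[O-])=[CH2:3]>>C=C[C@H:9]1[N:4](C)[O:5][C@:8](C)([N+](=O)[O-])[CH2:3]1`

`C/[CH:9]=[N+:4](/C)[O-:5].C[C:8]([N+](=O)[O-])=[CH2:3]>>C[C@@H:9]1[N:4](C)[O:5][C@@:8](C)([N+](=O)[O-])[CH2:3]1`

The two reactions shown share their class: either one, taken from left to right as drawn, is a 1,3-dipolar cycloaddition of a nitrone to an alkene.

Both reactions have the same alkene on the left-hand side: its methylene end C3 is double-bonded to C8, and C8 carries a methyl group and a nitro group. Each left-hand side also holds a nitrone, in which C9 is double-bonded to N4, N4 carries a methyl group and a positive formal charge, and O5, bonded to N4, carries a negative formal charge. On the right-hand side of each reaction stands a single molecule with a five-membered ring, running C9, N4, O5, C8, C3 and back to C9. Two bonds are new there: C9-C3 forms between the nitrone carbon and the methylene end, and O5-C8 forms between the nitrone oxygen and the alkene carbon that bears the nitro group. C9-N4 drops to a single bond, C3-C8 drops to a single bond, and the formal charges on N4 and O5 are gone. The one group that is changed stands on C9: the vinyl member has a vinyl group there, the methyl member a methyl group. On the left-hand side this group sits on the nitrone carbon, an atom whose bonds change; on the right-hand side it sits on that atom as a ring carbon, bonded to N4 and C3.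

Lower means more negative or less positive, and a lower member is named only where the two differ by more than 1.0 kcal/mol; the level B3LYP-D3(BJ)/def2-SVP and electronic energy are common to the four reaction energies; structures are not part of the comparison: reactants and products are the gas-phase ones in both media; one definition serves both members: right-hand side less left-hand side, taken between the separate, relaxed molecules of the two sides.

In the gas phase, -29.1 kcal/mol is computed as the reaction energy of the vinyl member, -34.5 kcal/mol as that of the methyl member; the two differ by 5.4 kcal/mol, with the methyl member the lower.

The vinyl member's reaction energy in a conductor-like polarizable continuum model of acetonitrile amounts to -24.5 kcal/mol, the methyl member's to -29.8 kcal/mol: a difference of 5.3 kcal/mol, and the methyl member lies lower.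

On paper, the methyl member's reaction forwards and the vinyl member's backwards add up to an exchange, whose energy is the methyl member's reaction energy less the vinyl member's.

Between the gas phase and the conductor-like model of acetonitrile the shifts in reaction energy are +4.6 kcal/mol for the vinyl member, +4.7 kcal/mol for the methyl member; with its sign, the difference is -5.4 kcal/mol before and -5.3 kcal/mol after the change, 0.1 kcal/mol apart.

For this class the count runs over 286 pairs, which draw on 353 reactions: the median shift of a reaction energy is 3.9 kcal/mol in size, the median change of a difference 0.7 kcal/mol; eight in ten differences change by 1.4 kcal/mol or less; of 195 pairs with a lower member in the gas phase, that member is still the lower in the conductor-like model of acetonitrile in 161, the other one in none, and the call is too close in 34; this pair is part of that count.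

For one more pair from the class, take the difference as it stands in the gas phase and use that value in the conductor-like model of acetonitrile: eight pairs out of ten stay within 1.4 kcal/mol; in 161 of the 195 ranked pairs the lower member stays the same; for a single reaction energy the median shift is 3.9 kcal/mol, two times the difference's 0.7 kcal/mol or more; the accuracy of the continuum model is not what these counts test.

The rule, applied to this pair, misses by 0.1 kcal/mol, within the 1.4 kcal/mol allowed; and the methyl member keeps the lower reaction energy from the gas phase to the conductor-like model of acetonitrile.

How often such an estimate holds was counted on some computed cases of the class; for further cases it may hold less often.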